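The methyl member: `[BH3-:9][NH3+:4].Cc1cccc(/[CH:8]=[N:5]/C)c1>>[BH2:9][NH2:4].Cc1cccc([CH2:8][NH:5]C)c1`

The trifluoromethoxy member: `[BH3-:9][NH3+:4].C/[N:5]=[CH:8]/c1cccc(OC(F)(F)F)c1>>[BH2:9][NH2:4].C[NH:5][CH2:8]c1cccc(OC(F)(F)F)c1`

Taken from left to right as drawn, the one reaction is a transfer of two hydrogens from an amine borane to an imine and so is the other.

Common to the methyl member and the trifluoromethoxy member: the left-hand side holds the amine borane, with a formal minus on B9, a formal plus on N4, H9 on B9 and H4 on N4. Its partner is an imine: C8 is double-bonded to N5, N5 carries a methyl group, and C8 hangs on a benzene ring.

The right-hand side again holds two molecules. One is the neutral boron-nitrogen molecule, B9 bonded to N4, with two hydrogens left on each of those atoms. The other is a secondary amine, with the former H4 on N5 and the former H9 on C8.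

Bond ledger, once for both: H4-N5 and H9-C8 are new on the right; H4-N4 and B9-H9 are gone. C8-N5 drops to a single bond.

The one changed group is on the benzene ring: a methyl group in the methyl member, and in the trifluoromethoxy member a trifluoromethoxy group, bound through its oxygen. On both sides of each reaction it stands meta to the ring carbon that bears C8. Note for later: that puts it further off, on no atom whose bonds change and next to none. The ring carbon bearing C8 is the neighbour of C8, and two ring bonds separate that carbon from the one holding the group.

For both members the reaction energy is taken between the separate, relaxed molecules of the two sides, right-hand side less left-hand side; reaction energies are ranked with their signs, the more negative being the lower, and not ranked at 1.0 kcal/mol or less apart; at neither level is a structure relaxed again: reactants and products stand as optimised at B3LYP-D3(BJ)/def2-SVP; neither the kind of energy nor the medium changes: each number is an electronic reaction energy in the gas phase.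

The methyl member has a reaction energy of -22.4 kcal/mol at B3LYP/def2-SVP, the trifluoromethoxy member one of -23.5 kcal/mol; the trifluoromethoxy member's reaction energy is the lower of the two, by 1.1 kcal/mol.

At B3LYP-D3(BJ)/def2-SVP, -23.4 kcal/mol is computed as the reaction energy of the methyl member, -23.9 kcal/mol as that of the trifluoromethoxy member: too close to call, the difference being 0.5 kcal/mol.

Run the trifluoromethoxy member's reaction forwards and the methyl member's backwards, on paper: the energy of that exchange is the trifluoromethoxy member's reaction energy less the methyl member's.

The methyl member's reaction energy shifts by -1.0 kcal/mol between B3LYP/def2-SVP and B3LYP-D3(BJ)/def2-SVP; the trifluoromethoxy member's shifts by -0.4 kcal/mol: the difference goes from -1.1 kcal/mol to -0.5 kcal/mol, a change of 0.6 kcal/mol.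

The count for this class covers 151 pairs built from 125 reactions: a pair's difference changes by a median of 0.2 kcal/mol, against 0.3 kcal/mol for a reaction energy alone, both as sizes; in eight pairs out of ten the change is 0.7 kcal/mol or less; a lower member is named at B3LYP/def2-SVP in 97 pairs; at B3LYP-D3(BJ)/def2-SVP that member stays lower in 89, gives way in none, and the call is too close in 8; that count includes this pair.

For a pair of the class that was not counted, the difference at B3LYP-D3(BJ)/def2-SVP can be put equal to the one at B3LYP/def2-SVP, a rule that is off by 0.7 kcal/mol or less eight times out of ten; the ranking is kept in 89 of 97 ranked pairs; single reaction energies are shifted more, but less than twice as much: 0.3 kcal/mol against 0.2 kcal/mol in the median; whether either level is right in itself, these counts do not say.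

This pair: a change of 0.6 kcal/mol in the difference, within the 0.7 kcal/mol that covers eight pairs in ten; the ranking that can be given at B3LYP/def2-SVP, with the trifluoromethoxy member lower, is too close to call at B3LYP-D3(BJ)/def2-SVP.

How often such an estimate holds was counted on some computed cases of the class; for further cases it may hold less often.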